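`O=[C:5]=[CH:4]F.COC(OC)[CH:6]=[O:8]`

The bonds that have to be made, C4-C6 and C5-O8, can be read from the labels of `O=[C:5]=[CH:4]F.COC(OC)[CH:6]=[O:8]>>COC(OC)[C@H:6]1[C@@H:4](F)[C:5](=O)[O:8]1`. As drawn, from left to right, this step is a [2+2] cycloaddition of a ketene with a carbonyl compound to a beta-lactone. On the left stand two separate molecules. The first, `O=[C:5]=[CH:4]F`, is fluoroketene: C4 carries the fluorine and a hydrogen, and a double bond joins it to C5, the ketene carbon that also holds the oxygen. The second, `COC(OC)[CH:6]=[O:8]`, is an aldehyde with C6 as its carbonyl carbon and O8 as its carbonyl oxygen; C6 carries a hydrogen and a dimethoxymethyl group, an acetal carbon with two methoxy groups. On the right stands one molecule, `COC(OC)[C@H:6]1[C@@H:4](F)[C:5](=O)[O:8]1`. C4-C6 is a new carbon-carbon bond between the fluorine-bearing carbon of the ketene and the aldehyde carbon. C5-O8 is a new bond between the oxygen-bearing carbon of the ketene and the aldehyde oxygen. C4-C5 drops to a single bond, and C6-O8 drops to a single bond. No pair of atoms bonded on the left is parted on the right: what is lost is one bond of each of these two double bonds. The product has a four-membered ring of three carbons and one oxygen. In the lactone, C5 is the carbonyl carbon and O8 the ring oxygen. Each of C4 and C6 is a stereocentre in the product, with its configuration specified in the drawing. Throughout this class two molecules become one; both reaction energies are differences between the separate, relaxed molecules of the two sides, product side less reactant side; the geometries, the harmonic frequencies and the energies all come from one level, B3LYP-D3(BJ)/def2-SVP in the gas phase. A correction of +5.0 kcal/mol leads from this step's reaction energy of -47.3 kcal/mol in electronic energy to -42.3 kcal/mol with zero-point energy. Every vibration keeps some energy even at absolute zero, its zero-point energy; two molecules end as one, so free motion has turned into further vibrations, and the product side holds more zero-point energy. Leaving the class aside and counting all 22,029 computed steps in which two molecules become one, none larger than 28 non-hydrogen atoms, +4.5 kcal/mol is the median correction, and from +3.4 kcal/mol to +5.6 kcal/mol lie four in five; for a similar step of a class not counted here: add 4.5 kcal/mol to its electronic reaction energy; margin 1.1 kcal/mol. That count is mostly of cycloadditions, though, and a whole class of any kind can lie outside its margin. Narrowed to this class (383 counted steps) the median correction is +4.8 kcal/mol and four in five fall between +4.2 kcal/mol and +5.2 kcal/mol; the step told here stands inside that range. To estimate the reaction energy with zero-point energy of a further step of this class, add 4.8 kcal/mol to its electronic reaction energy and allow 0.6 kcal/mol, as far as that range reaches from the median; what the margin covers is the correction's spread, not the error of a reaction energy. On this step the coarser rule gives -42.8 kcal/mol against -42.3 kcal/mol computed: 0.5 kcal/mol apart, inside the coarser rule's margin of 1.1 kcal/mol. By the class's median, -47.3 kcal/mol plus 4.8 kcal/mol, the estimate for this step is -42.5 kcal/mol: a gap of 0.2 kcal/mol to the computed -42.3 kcal/mol, inside the class's margin of 0.6 kcal/mol; the nearer estimate is the class's.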